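`C[Si](C)(C)C[C@H:7]1[CH2:4][CH2:6][C:1]1=O`

C7-C4 and C6-C1 break. C7-C1 and C4-C6 each rise to a double bond. No new connection appears anywhere: every pair of atoms bonded in the products is already bonded in the starting material. The whole thing as drawn, for my own reference: `C[Si](C)(C)C[C@H:7]1[CH2:4][CH2:6][C:1]1=O>>C[Si](C)(C)C[CH:7]=[C:1]=O.[CH2:4]=[CH2:6]`.

The starting material, `C[Si](C)(C)C[C@H:7]1[CH2:4][CH2:6][C:1]1=O`, is a ketone with its carbonyl group inside a four-membered ring, and that ring holds carbon atoms and nothing else. Going round the ring by label: C1 is the carbonyl carbon, C7 and C6 are its two ring neighbours, and C4 links C7 to C6. C7 is the one substituted ring atom. It bears a hydrogen and a trimethylsilylmethyl group, and it is drawn as a stereocentre. C4 and C6 are plain methylene groups. The carbon-oxygen bond of the carbonyl group stays off the list of changes. The silicon stands one carbon away from C7, with a methylene group in between, and carries three methyl groups. None of its bonds is on the list either.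

One molecule goes in and two come out. The first is `C[Si](C)(C)C[CH:7]=[C:1]=O`, a ketene. C1 keeps its oxygen and its link to C7, and C7 keeps its hydrogen and the trimethylsilylmethyl group. The whole substituent therefore ends up on the terminal carbon of the ketene, attached through the same methylene group as in the ring. C7 is no stereocentre in this product. The second molecule is `[CH2:4]=[CH2:6]`, ethene, made of C4 and C6 with their hydrogens, and it carries no substituent.

As drawn, this reaction is a [2+2] cycloreversion of a cyclobutanone to a ketene and an alkene; a card of that class is counted over 32 such reactions that we have computed ourselves, each with a path that joins its two ends; all of them start from a 2-substituted cyclobutanone or a 3-substituted cyclobutanone. At ωB97M-V/def2-TZVP//B3LYP-D3(BJ)/def2-SVP in the gas phase, all energies are electronic; a barrier counts from the minimum at the reactant end of the path. From 49.3 kcal/mol to 58.6 kcal/mol run the middle eight tenths of the card's barriers; the median of all is 55.2 kcal/mol. With each member left out in turn, the median of the others misses its barrier by 3.6 kcal/mol on the mean and comes within two kcal/mol for 41% of them. For this reaction the estimate, the median of the other members, is 55.3 kcal/mol. Calculated, the barrier is 51.7 kcal/mol. That lies inside the span of the card's middle eight tenths. The estimate is 3.6 kcal/mol too high; this miss is about as large as the card's mean error, 3.6 kcal/mol. At the saddle point, C7-C4 measures 2.46 Å to 2.65 Å in eight of ten of the card's reactions, 2.58 Å by the card's estimate and 2.65 Å in the calculation; C6-C1 measures 1.68 Å to 1.81 Å in eight of ten of the card's reactions, 1.73 Å by the card's estimate and 1.81 Å in the calculation. By how far its bonds have changed, this is a late transition state.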